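Question: what share of its way has the breaking bond covered at the saddle point of this step, and how does that stand among steps of the same class?

The structures as drawn give the start: `CO[C:2]1=[N:3][C@@H:8](c2ccc(C#N)cc2)[CH2:9]1>>CO[C:2](/[N:3]=[CH:8]\c1ccc(C#N)cc1)=[CH2:9]`. C2 carries a methoxy group, attached through its oxygen, and has N3 and C9 as its other two neighbours. N3 carries no substituent; its two neighbours are C2 and C8. C8 carries one hydrogen and a phenyl group, and that phenyl group bears a cyano group in the para position. C9 is a methylene carbon with two hydrogens and no other group. C8 is the one stereocentre of the reactant `CO[C:2]1=[N:3][C@@H:8](c2ccc(C#N)cc2)[CH2:9]1`. The reactant is a four-membered ring of three carbons and one nitrogen, with one double bond in the ring. That double bond joins C2 to N3, and C9 links C2 and C8.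

The step drawn here, read from left to right, is a four-electron ring opening of a 1-azetine.

The bond that breaks is C9-C8. With that bond gone, C9 stays on C2 and C8 stays on N3, so the four ring atoms become an open chain running C9, C2, N3, C8. The bonds along that chain change their order. C9-C2 rises to a double bond. N3-C8 rises to a double bond. C2-N3 drops to a single bond. One bond breaks in this step, no bond forms, and three bonds change their order.

The substituents keep their places. The methoxy group stays on C2, the hydrogen and the phenyl group with its cyano group stay on C8, and the two hydrogens stay on C9. In the product `[CH2:9]=[C:2](/[N:3]=[CH:8]\c1ccc(C#N)cc1)OC`, C9 is a methylene end doubly bonded to C2. C2 holds the methoxy group and N3, and N3 links C2 to C8 through its double bond to C8. C8 is now a doubly bonded carbon with one hydrogen and the phenyl group, and it is no longer a stereocentre. The product has two double bonds in its chain, one on each side of N3's single bond to C2. The bonds of the phenyl group, the cyano group and the methoxy group stay as drawn on both sides.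

Counted from the minimum at the reactant end of the path, the energies are electronic, at B3LYP-D3(BJ)/def2-SVP in the gas phase; how far a bond has come is measured by the share made of its change in Wiberg bond order from end to end of the path. This step's barrier is 36.5 kcal/mol and its reaction energy +6.0 kcal/mol. The saddle point in numbers: C9-C8 2.23 Å (bond order 0.49). At the saddle point the breaking bond has come 52% of its way; its class, 284 steps computed alike, has a median of 46%, with eight of ten from 44% to 50%: this step lies over the upper end of that span. Up to a reaction energy of -6.2 kcal/mol, their median, these steps make up the more downhill half, with saddle points at a median of 45%; the other half at 47%: in this class the bonds have come less far at the saddle points of the more downhill steps; this step is of the less downhill half. Taken class by class, 87 classes computed alike: the classes' saddle points lie at a median of 27% in the third with the most downhill median reaction energies (-107.9 kcal/mol to -31.5 kcal/mol), 39% in the middle third, 51% in the third at the uphill end (-9.5 kcal/mol to +39.7 kcal/mol); this step's class, at -6.2 kcal/mol, belongs to the last third; for related steps textbooks know this direction, the more downhill the earlier the saddle point, as the Hammond postulate. On a next step of this step's class allow for 4 points to either side of the class's median: eight of ten or more of its steps lie within that; less far the more downhill that next step is.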